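`CC[N:7]=[N+:3]=[N-:9].N#C[C:1]#[C:2]C#N>>CC[n:7]1[n:3][n:9][c:2](C#N)[c:1]1C#N`

`Clc1ccccc1[N:7]=[N+:3]=[N-:9].N#C[C:1]#[C:2]C#N>>N#C[c:1]1[n:7](-c2ccccc2Cl)[n:3][n:9][c:2]1C#N`

As drawn, from left to right, either reaction is a 1,3-dipolar cycloaddition of an azide to an alkyne.

Same in both: the alkyne partner and the azide chain. The alkyne is a chain of four carbons capped by two nitrogens; C1 and C2 are the triple-bonded pair in the middle, and each carries one cyano group. The azide is three nitrogens in a row, N7, N3, N9, drawn with a positive formal charge on N3 and a negative one on N9. N7 is the end that carries the substituent.

Two bonds form in each member, N7-C1 and N9-C2. No bond is drawn as breaking: C1 stays bonded to C2, and N3 stays between N7 and N9.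

Each product has a five-membered triazole ring. Going round it, the atoms run N7, N3, N9, C2, C1. The two cyano groups stay on C1 and C2, now neighbouring ring carbons, with C1 next to N7 and C2 next to N9.

The one change is the group on N7. The ethyl member has an ethyl group there, bonded through its methylene carbon. The 2-chlorophenyl member has a benzene ring bonded through one ring carbon, with chlorine on the ring carbon next to it. In both, the group sits directly on a reacting atom, N7 being one end of the new bond N7-C1, and it stays on N7 in the triazole.

Gaps of 1.0 kcal/mol or less are left uncalled; each structure is the one optimised at B3LYP-D3(BJ)/def2-SVP, whatever the level of its energy; both members' barriers are counted from the separated molecules; every barrier below is an electronic energy in the gas phase.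

The ethyl member's barrier stands at 15.4 kcal/mol and the 2-chlorophenyl member's at 16.7 kcal/mol at M06-2X/def2-TZVP, a gap of 1.3 kcal/mol with the ethyl member as the lower.

The barriers at ωB97M-V/def2-TZVP are 13.2 kcal/mol for the ethyl member and 13.7 kcal/mol for the 2-chlorophenyl member; the gap, 0.5 kcal/mol, is too close to call.

Going from M06-2X/def2-TZVP to ωB97M-V/def2-TZVP, the barrier of the ethyl member moves by -2.2 kcal/mol, that of the 2-chlorophenyl member by -3.0 kcal/mol; with its sign, as the 2-chlorophenyl member's barrier less the ethyl member's, the gap reads +1.3 kcal/mol and then +0.5 kcal/mol: a move of 0.8 kcal/mol.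

Among 697 counted pairs that 504 reactions of the class form, a barrier's move has a median size of 2.6 kcal/mol, a gap's move one of 0.1 kcal/mol, and eight of ten gaps move by no more than 0.3 kcal/mol; the order that is called at M06-2X/def2-TZVP, in 364 pairs, stands at ωB97M-V/def2-TZVP in 344, is turned round in none and is too close to call in 20; this pair is among those counted.

With a further pair of the class in view, the estimate of the gap at ωB97M-V/def2-TZVP is the gap at M06-2X/def2-TZVP, to within 0.3 kcal/mol in eight cases of ten; a barrier by itself moves by 2.6 kcal/mol in the median, at least twice as far as a gap (0.1 kcal/mol); how true either level is lies outside these numbers.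

This pair's own move of the gap, 0.8 kcal/mol, lies beyond the 0.3 kcal/mol that covers eight cases of ten; and the order that is called at M06-2X/def2-TZVP cannot be called at ωB97M-V/def2-TZVP.

How often such an estimate holds was counted on some computed cases of the class; for further cases it may hold less often.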